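`C[C:7](=[O:6])[O:5][C@@H:9](C=O)[CH2:8]C(F)(F)F`

Read from the drawing, the substrate has an ester group joined through O5 to C9, with C7 as its carbonyl carbon and O6 as its carbonyl oxygen. C9 also bears an aldehyde group, and its neighbour C8 bears a trifluoromethyl group and the hydrogen H8. The step as drawn runs `C[C:7](=[O:6])[O:5][C@@H:9](C=O)[CH2:8]C(F)(F)F>>C[C:7]([OH:6])=[O:5].O=C/[CH:9]=[CH:8]/C(F)(F)F`. As drawn, from left to right, this step is an ester pyrolysis (syn elimination of an acid from a carboxylic or carbonic ester). H8-O6 forms, H8-C8 breaks and C9-O5 breaks. Within the ester group, O5-C7 rises to a double bond and C7-O6 drops to a single bond, while C8-C9 rises to a double bond. At the transition state the reacting atoms form a ring of six atoms, and the aldehyde's carbonyl group is s-cis to the forming C8-C9 double bond.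

The forecaster reasoned that the loss of the ester oxygen would run ahead of the hydrogen transfer. The aldehyde group should then disfavour the positive charge left on C9. The trifluoromethyl group should make H8 more acidic and help its transfer. Conjugation of the new double bond with the aldehyde should stabilise the transition state and the product. The forecaster concluded that the barrier would lie a little below that of the unsubstituted ester. The forecaster expected an uphill reaction energy. It reasoned that two sigma bonds would be traded for a pi bond and a bond between hydrogen and oxygen, which it mistook for a weaker bond, though the acid's O-H bond is stronger than either bond that breaks. Conjugation in the product should soften that cost.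

The first quantity is the barrier. Energies are given in electronic energy at ωB97M-V/def2-TZVP//B3LYP-D3(BJ)/def2-SVP in the gas phase and a barrier is counted from the reactant at its lowest located minimum, unless something else is named. The calculation arrives at a barrier that comes to 50.9 kcal/mol in electronic energy above the reactant at its lowest located minimum at ωB97M-V/def2-TZVP//B3LYP-D3(BJ)/def2-SVP in the gas phase. The blind forecast of 44.0 kcal/mol for the barrier in electronic energy above the reactant at its lowest located minimum at ωB97M-V/def2-TZVP//B3LYP-D3(BJ)/def2-SVP in the gas phase turned out 6.9 kcal/mol too low.

The level of theory comes next. On the geometries optimised at B3LYP-D3(BJ)/def2-SVP, the saddle point's and those of the minima on both sides, the barrier in electronic energy above the reactant at its lowest located minimum in the gas phase comes to 46.7 kcal/mol at B3LYP-D3(BJ)/def2-SVP, 48.7 kcal/mol at B3LYP/6-31G(d), 45.7 kcal/mol at B3LYP-D3(BJ)/def2-TZVP, 47.4 kcal/mol at PBE0-D3(BJ)/def2-TZVP and 50.9 kcal/mol at ωB97M-V/def2-TZVP. Each of these can be set against the level of the geometries themselves. In electronic energy in the gas phase, the change from B3LYP-D3(BJ)/def2-SVP to B3LYP/6-31G(d)//B3LYP-D3(BJ)/def2-SVP raises the barrier, counted from the reactant at its lowest located minimum, by 2.0 kcal/mol. Next, in electronic energy in the gas phase, the change from B3LYP-D3(BJ)/def2-SVP to B3LYP-D3(BJ)/def2-TZVP//B3LYP-D3(BJ)/def2-SVP moves the barrier, counted from the reactant at its lowest located minimum, by 1.0 kcal/mol: the two values count as about the same. In the third comparison, in electronic energy in the gas phase, the change from B3LYP-D3(BJ)/def2-SVP to PBE0-D3(BJ)/def2-TZVP//B3LYP-D3(BJ)/def2-SVP moves the barrier, counted from the reactant at its lowest located minimum, by 0.7 kcal/mol: the two values count as about the same.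

Four further comparisons remain for the barrier. At B3LYP-D3(BJ)/def2-SVP, in electronic energy, a conductor-like polarizable continuum model of acetonitrile in place of the gas phase moves the barrier, counted from the reactant at its lowest located minimum, by 0.6 kcal/mol: the two values count as about the same. Then, at B3LYP-D3(BJ)/def2-SVP, in electronic energy, the SMD (solvation model based on density) continuum model of acetonitrile in place of the gas phase moves the barrier, counted from the reactant at its lowest located minimum, by 0.8 kcal/mol: the two values count as about the same. The third of the four comes next. At B3LYP-D3(BJ)/def2-SVP, in electronic energy, a conductor-like polarizable continuum model of toluene in place of the gas phase moves the barrier, counted from the reactant at its lowest located minimum, by 0.3 kcal/mol: the two values count as about the same. Then, at B3LYP-D3(BJ)/def2-SVP, in electronic energy, the SMD (solvation model based on density) continuum model of toluene in place of the gas phase moves the barrier, counted from the reactant at its lowest located minimum, by 0.4 kcal/mol: the two values count as about the same.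

The path closes on an 11.9 kcal/mol reaction energy in electronic energy between the minima at the two ends of the path at ωB97M-V/def2-TZVP//B3LYP-D3(BJ)/def2-SVP in the gas phase. The same path carries a 10.0 kcal/mol reaction energy in electronic energy between the minima at the two ends of the path at B3LYP-D3(BJ)/def2-SVP in the gas phase. The two sides have an 18.5 kcal/mol reaction energy in electronic energy between the separate, relaxed molecules of the two sides at ωB97M-V/def2-TZVP//B3LYP-D3(BJ)/def2-SVP in the gas phase. The blind forecast of 9.0 kcal/mol for the reaction energy in electronic energy between the separate, relaxed molecules of the two sides at ωB97M-V/def2-TZVP//B3LYP-D3(BJ)/def2-SVP in the gas phase turned out 9.5 kcal/mol too low.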